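`CC(=O)c1ccc[n:3][c:7]1[N:6]=[N+:4]=[N-:9]`

Of N3-N9, C7-N6 and N4-N9, which has to be made and which broken in `CC(=O)c1ccc[n:3][c:7]1[N:6]=[N+:4]=[N-:9]>>CC(=O)c1ccc[n:3]2[c:7]1[n:6][n:4][n:9]2`?

The step drawn here, read from left to right, is an azide-tetrazole ring closure.

What is the reactant? It is a pyridine ring whose nitrogen is N3. C7, the ring carbon bonded to N3, carries the azide chain N6, N4, N9, drawn with a positive charge on N4 and a negative charge on N9. The other ring neighbour of C7 carries an acetyl group.

Which bond is new? N3-N9 forms, joining the ring nitrogen to the terminal nitrogen of the chain.

What is the product? N3, C7, N6, N4 and N9 make a five-membered ring, which shares N3 and C7 with the six-membered ring. N3, with two neighbours in the reactant, has three in the product, and neither formal charge remains.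

What of the other two bonds? C7-N6 is drawn single in the reactant, and N4-N9 is drawn double there; in the product both are bonds of the new ring.

A barrier is counted from the reactant at its lowest located minimum; no structure was relaxed in a solvent model: each such model acts on the gas-phase geometries as they are; barriers are told in electronic energy, at B3LYP-D3(BJ)/def2-SVP. For this step the calculation gives a barrier of 19.0 kcal/mol in the gas phase and of 18.5 kcal/mol in a conductor-like polarizable continuum model of acetonitrile, a shift of -0.5 kcal/mol with the change of medium. Looking at all 414 counted steps of this class, the shift of the barrier has -1.2 kcal/mol as its median and -1.8 kcal/mol to -0.5 kcal/mol as the span of eight in ten; this step belongs to those counted and lies at the upper edge of that span. When a further step of the class is taken up, take 1.2 kcal/mol off its barrier in the gas phase to estimate the one in the conductor-like model of acetonitrile; the margin on that is 0.7 kcal/mol (so far does the span reach from its median); what the margin covers is the shift's spread among the counted steps, not a model's error; with 0.7 kcal/mol of margin on 1.2 kcal/mol, eight cases of ten share the sign of the shift, while its size runs from -1.8 kcal/mol to -0.5 kcal/mol. For the step at hand, 19.0 kcal/mol less 1.2 kcal/mol gives 17.8 kcal/mol, and the calculation in the conductor-like model of acetonitrile has 18.5 kcal/mol, and that leaves 0.7 kcal/mol, inside the margin; had nothing been taken off, only 0.5 kcal/mol would lie between the two: this step is served better without the rule.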